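`C[CH:3]1[C:9](=[O:8])[CH:7]1N`

Let us start with the bonds. C7-C9 breaks and C3-C9 breaks, and these are the two ring bonds that tie the carbonyl carbon to its neighbours in `C[CH:3]1[C:9](=[O:8])[CH:7]1N`. C9 carries O8; C3 carries the methyl group and C7 the amino group. Once both of those bonds to C9 are gone, C9 and O8 leave as `[O+:8]#[C-:9]`. In the drawing C9-O8 rises to a triple bond. What remains is `C/[CH:3]=[CH:7]/N`, where C7-C3 rises to a double bond. The molecule as drawn is a ring of three carbons, and all of them take part.

At the saddle point the reacting atoms form a ring of three atoms, C3, C7 and C9. We have the saddle point and the minima on both sides of it, all optimised at a single level, and every other level is a single point on those geometries. We write the convention on the board now: the level is B3LYP-D3(BJ)/def2-SVP in the gas phase and the energies are given in electronic energy, unless something else is named; a barrier is counted from the minimum at the reactant end of the path.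

How high is the climb out of the reactant minimum? For the extrusion we find a barrier of 35.0 kcal/mol in electronic energy above the minimum at the reactant end of the path at B3LYP-D3(BJ)/def2-SVP in the gas phase. And where does the path end? The calculation returns a -18.2 kcal/mol reaction energy in electronic energy between the minima at the two ends of the path at B3LYP-D3(BJ)/def2-SVP in the gas phase.

Now we change the level and keep the geometries. What happens when we take the dispersion term away? That single point yields a barrier of 35.4 kcal/mol in electronic energy above the minimum at the reactant end of the path at B3LYP/def2-SVP//B3LYP-D3(BJ)/def2-SVP in the gas phase. As for the difference, at B3LYP-D3(BJ)/def2-SVP, in electronic energy, the D3(BJ) dispersion term moves the barrier, counted from the minimum at the reactant end of the path, by 0.4 kcal/mol, which counts as about the same. The reaction energy comes along as a -18.4 kcal/mol reaction energy in electronic energy between the minima at the two ends of the path at B3LYP/def2-SVP//B3LYP-D3(BJ)/def2-SVP in the gas phase.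

Then we move to the other level on our board. How much does the number move there? Here we get a barrier of 36.6 kcal/mol in electronic energy above the minimum at the reactant end of the path at M06-2X/def2-TZVP//B3LYP-D3(BJ)/def2-SVP in the gas phase, and for the two ends a -21.5 kcal/mol reaction energy in electronic energy between the minima at the two ends of the path at M06-2X/def2-TZVP//B3LYP-D3(BJ)/def2-SVP in the gas phase. For the barrier, set against B3LYP-D3(BJ)/def2-SVP, M06-2X/def2-TZVP//B3LYP-D3(BJ)/def2-SVP raises the barrier, counted from the minimum at the reactant end of the path, by 1.6 kcal/mol, both in electronic energy in the gas phase.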